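`C[C:4]1(C)[C:5](=O)[CH2:8][CH2:7]1`

C4-C5, C7-C8, C4-C7 and C8-C5 are the bonds in question in `C[C:4]1(C)[C:5](=O)[CH2:8][CH2:7]1>>C[C:4](C)=[CH2:7].O=[C:5]=[CH2:8]`. The bonds that change in this step: two carbon-carbon bonds break and two carbon-carbon single bonds become double bonds; the members of its class, steps that start from one molecule, drawn from two public data sets and recomputed here, share this pattern. In the steps of one class the same bonds change and the same ones share an atom; the members have at most 10 non-hydrogen atoms.

What is the starting molecule? It is a ketone built on a four-membered ring of carbon atoms, and the ring runs C4, C5, C8, C7. C5 is the carbonyl carbon, double-bonded to oxygen. C4 stands next to it, carries two methyl groups and has no hydrogen. C8 and C7 are both methylene groups, and C7 is bonded to C4.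

Which ring bonds are lost? C4-C5 breaks: it joins the carbon with the two methyl groups to the carbonyl carbon. C7-C8 breaks as well: it joins the two methylene groups and shares no atom with C4-C5. At the saddle point the reacting atoms C4, C5, C8 and C7 form a ring of four atoms.

What is new in the products? One molecule has become two. C4-C7 rises to a double bond, giving isobutene, in which C4 bears two methyl groups and C7 is a terminal methylene. C8-C5 rises to a double bond, giving ketene, in which C5 bears double bonds to both C8 and oxygen.

Barriers from the minimum at the reactant end of the path, in electronic energy, in the gas phase, on geometries optimised at B3LYP-D3(BJ)/def2-SVP. This step's barrier is 53.3 kcal/mol at B3LYP/def2-SVP and 52.5 kcal/mol at B3LYP-D3(BJ)/def2-SVP: it moves by -0.8 kcal/mol. Eight of ten of the 67 steps of its class computed alike show a move between -1.0 kcal/mol and -0.1 kcal/mol, with a median of -0.5 kcal/mol: this step lies inside that span. A small median move, -0.5 kcal/mol: the allowance is what to mind; what carries over to a next step computed alike is the barrier at B3LYP/def2-SVP plus the class's median, with an allowance of 0.5 kcal/mol, as an estimate of the barrier at B3LYP-D3(BJ)/def2-SVP: in the class itself that held for eight of ten or more of the steps. Taken as it is, this step's barrier at B3LYP/def2-SVP misses the one at B3LYP-D3(BJ)/def2-SVP by 0.8 kcal/mol; with the median added it reads 52.8 kcal/mol and misses by 0.3 kcal/mol: within the allowance. The 67 steps counted include this step.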